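The bonds to be made are read off the reaction as drawn, `CO/[C:4](=[CH:1]\CCCC[CH:8]=[CH2:3])[CH:7]=[CH2:5]>>CO[C:4]1=[CH:7][CH2:5][CH2:3][C@@H:8]2CCCC[C@@H:1]21`: C1-C8 and C5-C3 form, and no bond breaks outright. What gives way are double bonds: C1-C4, C7-C5 and C8-C3 each drop to a single bond, while C4-C7 rises to a double bond. The methoxy group stays on C4, and the four methylene groups between C1 and C8 end up in a second six-membered ring.

As drawn, from left to right, this step is an intramolecular Diels-Alder reaction.

Where do the structures for this step come from? The saddle point and the minima on both sides were optimised at B3LYP-D3(BJ)/def2-SVP in the gas phase, and the saddle point has a cis ring fusion. Every other level in this account is a single point on those geometries.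

How high is the barrier on those structures? Energies are given in electronic energy at B3LYP-D3(BJ)/def2-SVP in the gas phase and a barrier is counted from the reactant at its lowest located minimum, unless something else is named. The climb to the saddle point comes out as a 19.8 kcal/mol barrier above the reactant at its lowest located minimum, in electronic energy at B3LYP-D3(BJ)/def2-SVP in the gas phase.

What do the single points give for that same climb? Two of them share one basis set. The calculation has a 26.0 kcal/mol barrier above the reactant at its lowest located minimum, in electronic energy at B3LYP/6-31G(d)//B3LYP-D3(BJ)/def2-SVP in the gas phase for the first of this pair. The second of the pair carries a 20.6 kcal/mol barrier above the reactant at its lowest located minimum, in electronic energy at B3LYP-D3(BJ)/6-31G(d)//B3LYP-D3(BJ)/def2-SVP in the gas phase. Another functional comes next, on the basis set of the geometry, with an 18.1 kcal/mol barrier above the reactant at its lowest located minimum, in electronic energy at PBE0-D3(BJ)/def2-SVP//B3LYP-D3(BJ)/def2-SVP in the gas phase. Its companion on a second basis set stands at a 20.6 kcal/mol barrier above the reactant at its lowest located minimum, in electronic energy at PBE0-D3(BJ)/def2-TZVP//B3LYP-D3(BJ)/def2-SVP in the gas phase. The remaining single point, with a functional and a basis set of its own, shows a 26.5 kcal/mol barrier above the reactant at its lowest located minimum, in electronic energy at ωB97X-D/6-311+G(d,p)//B3LYP-D3(BJ)/def2-SVP in the gas phase.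

And what separates the two ends of the step? The level of the geometry yields a -45.2 kcal/mol reaction energy between the reactant and the product, each at its lowest located minimum, in electronic energy at B3LYP-D3(BJ)/def2-SVP in the gas phase. The pair on the shared basis set opens with a -40.1 kcal/mol reaction energy between the reactant and the product, each at its lowest located minimum, in electronic energy at B3LYP/6-31G(d)//B3LYP-D3(BJ)/def2-SVP in the gas phase. Its second member has a -44.3 kcal/mol reaction energy between the reactant and the product, each at its lowest located minimum, in electronic energy at B3LYP-D3(BJ)/6-31G(d)//B3LYP-D3(BJ)/def2-SVP in the gas phase. The next functional comes with a -55.9 kcal/mol reaction energy between the reactant and the product, each at its lowest located minimum, in electronic energy at PBE0-D3(BJ)/def2-SVP//B3LYP-D3(BJ)/def2-SVP in the gas phase. Its companion stands at a -49.9 kcal/mol reaction energy between the reactant and the product, each at its lowest located minimum, in electronic energy at PBE0-D3(BJ)/def2-TZVP//B3LYP-D3(BJ)/def2-SVP in the gas phase. The remaining single point shows a -47.0 kcal/mol reaction energy between the reactant and the product, each at its lowest located minimum, in electronic energy at ωB97X-D/6-311+G(d,p)//B3LYP-D3(BJ)/def2-SVP in the gas phase.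

How far does each barrier lie from the one at the level of the geometry? Taking the single points in the same sequence, from B3LYP-D3(BJ)/def2-SVP to B3LYP/6-31G(d)//B3LYP-D3(BJ)/def2-SVP the barrier, counted from the reactant at its lowest located minimum, rises by 6.2 kcal/mol; both barriers are in electronic energy in the gas phase. For the second of the pair, from B3LYP-D3(BJ)/def2-SVP to B3LYP-D3(BJ)/6-31G(d)//B3LYP-D3(BJ)/def2-SVP the barrier, counted from the reactant at its lowest located minimum, moves by 0.8 kcal/mol: the two values count as about the same; both barriers are in electronic energy in the gas phase. With the next functional, from B3LYP-D3(BJ)/def2-SVP to PBE0-D3(BJ)/def2-SVP//B3LYP-D3(BJ)/def2-SVP the barrier, counted from the reactant at its lowest located minimum, falls by 1.7 kcal/mol; both barriers are in electronic energy in the gas phase. On its second basis set, from B3LYP-D3(BJ)/def2-SVP to PBE0-D3(BJ)/def2-TZVP//B3LYP-D3(BJ)/def2-SVP the barrier, counted from the reactant at its lowest located minimum, moves by 0.8 kcal/mol: the two values count as about the same; both barriers are in electronic energy in the gas phase. For the remaining single point, from B3LYP-D3(BJ)/def2-SVP to ωB97X-D/6-311+G(d,p)//B3LYP-D3(BJ)/def2-SVP the barrier, counted from the reactant at its lowest located minimum, rises by 6.7 kcal/mol; both barriers are in electronic energy in the gas phase.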